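Notes to self. How high is the barrier in this step: `CC(=O)N(C[CH:4]=[CH2:1])c1[c:6]cc(c(c1OCc1ccccc1)F)C(=O)NCC>>C(Oc1c(F)c(C(NCC)=O)c[c:6]2[CH2:1][CH:4]CN(C(=O)C)c12)c1ccccc1`?

The reaction is a six-membered ring closure by an aryl radical on an allyl group.

Read the drawing. C6 is the ring carbon with the open valence. One ring neighbour of C6 carries a hydrogen and the other carries the nitrogen. That nitrogen holds an acetyl group and the allyl chain, whose terminal carbon is C1, with C4 as the inner carbon of its double bond. Round the ring from the nitrogen come the benzyloxy group, the fluorine and the ethylamide group. One bond forms, C1-C6. C1-C4 becomes a single bond. The new ring holds six atoms: C6, its neighbour bearing the nitrogen, the nitrogen, the methylene carbon, C4 and C1. In the product C4 bears the open valence.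

Two questions about the saddle point. How far apart are C1 and C6 there? And how long is C1-C4 there?

For reference, the double bond of the reactant comes with C1-C4 of length 1.32 Å at the path's reactant end. The saddle point shows a C1-C6 separation of 2.34 Å at the saddle point, alongside a C1-C4 distance of 1.34 Å at the transition state. The ring-closed product has a C1-C6 distance of 1.51 Å in the path's last minimum and a C1-C4 distance of 1.49 Å at the path's product end.

One note on the energies: values are gas-phase free energy (low modes treated after Grimme, 1 atm and 298 K), measured from the starting minimum. The origin of the geometries and energies is the neural network potential OrbMol v2.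

What does it cost C6 to bond to C1? The computation finds a 4.6 kcal/mol barrier. And where does the step come out? For the whole step there is a reaction energy of -38.6 kcal/mol, between the two end minima. The path was followed from one starting conformer. The potential imitates ωB97M-V/def2-TZVPD.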